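`Cc1ccc[n:7]c1.N#C[CH2:1][Br:8]`

Notes for later, starting from the drawing. The ring nitrogen N7 of `Cc1ccc[n:7]c1` has two ring carbons beside it, and the methyl group stands on a ring carbon one atom away from N7. C1 of `N#C[CH2:1][Br:8]` is a methylene carbon that carries the cyano group and Br8. The whole step as drawn: `Cc1ccc[n:7]c1.N#C[CH2:1][Br:8]>>Cc1ccc[n+:7]([CH2:1]C#N)c1.[Br-:8]`. Reading across the arrow, N7-C1 forms and C1-Br8 breaks. N7 ends with a formal positive charge, and Br8 leaves as bromide. The ring, the methyl group and the cyano group come through unchanged. The step drawn here, read from left to right, is a Menshutkin-type alkylation of an azine at nitrogen by an alkyl halide.

The drawing leaves two things open: how high the saddle point lies, and where the far end of the step sits. From the structures alone, here is what one would expect. The forecaster pictured N7 attacking C1 from the back. It expected a saddle point with N7-C1 partly formed and C1-Br8 partly broken. The forecaster reasoned that the polar continuum should stabilise the separation of charge. The forecaster reasoned that the cyano group would make C1 electron poor. It reasoned that partial negative charge on C1 should spread into the nitrile pi system. The forecaster expected the small linear cyano group to leave the approach of the nitrogen open. The barrier should then lie below that of a simple alkyl bromide. The forecaster judged bromide a good leaving group that should depart cheaply. The forecaster expected the methyl group to have a small effect on the barrier. For the far end, the forecaster reasoned that the strong new nitrogen-carbon bond and two well-solvated ions should put the products below the reactants.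

Now the calculation. The level is ωB97M-V/def2-TZVP//B3LYP-D3(BJ)/ma-def2-SVP (with p functions on hydrogen) in a conductor-like polarizable continuum model of acetonitrile and the energies are given in electronic energy, unless something else is named; a barrier is counted from the separated molecules; the geometries were optimised in that medium too. The saddle point comes out with a barrier of 16.8 kcal/mol in electronic energy above the separated molecules at ωB97M-V/def2-TZVP//B3LYP-D3(BJ)/ma-def2-SVP (with p functions on hydrogen) in a conductor-like polarizable continuum model of acetonitrile. The blind forecast of 18.0 kcal/mol for the barrier in electronic energy above the separated molecules at ωB97M-V/def2-TZVP//B3LYP-D3(BJ)/ma-def2-SVP (with p functions on hydrogen) in a conductor-like polarizable continuum model of acetonitrile lies 1.2 kcal/mol over the calculated value and counts as a hit.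

Where does the count start? The same saddle point also carries a barrier of 19.4 kcal/mol in electronic energy above the complex of the two partners at ωB97M-V/def2-TZVP//B3LYP-D3(BJ)/ma-def2-SVP (with p functions on hydrogen) in a conductor-like polarizable continuum model of acetonitrile. Counted from the complex of the two partners the barrier in electronic energy at B3LYP-D3(BJ)/ma-def2-SVP (with p functions on hydrogen) in a conductor-like polarizable continuum model of acetonitrile is 3.4 kcal/mol higher than counted from the separated molecules. One caution: in a basis of this size each partner borrows the other's basis functions once the two are close, which lowers the complex and the transition state by a few kcal/mol against the separated molecules (basis-set superposition).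

Next question: what do other levels give on the same geometries? Five levels go side by side here. Keeping the structures of the saddle point and of the minima on both sides as B3LYP-D3(BJ)/ma-def2-SVP (with p functions on hydrogen) gave them, the barrier in electronic energy above the separated molecules in a conductor-like polarizable continuum model of acetonitrile is 8.8 kcal/mol at B3LYP-D3(BJ)/ma-def2-SVP (with p functions on hydrogen), 16.3 kcal/mol at M06-2X/def2-TZVP, 12.7 kcal/mol at PBE0-D3(BJ)/def2-TZVP, 17.1 kcal/mol at ωB97X-D/def2-TZVP and 16.8 kcal/mol at ωB97M-V/def2-TZVP.

Last, where the step leads. The path closes with a reaction energy of -18.2 kcal/mol in electronic energy between the minima at the two ends of the path at ωB97M-V/def2-TZVP//B3LYP-D3(BJ)/ma-def2-SVP (with p functions on hydrogen) in a conductor-like polarizable continuum model of acetonitrile. The same path carries a reaction energy of -22.6 kcal/mol in electronic energy between the minima at the two ends of the path at B3LYP-D3(BJ)/ma-def2-SVP (with p functions on hydrogen) in a conductor-like polarizable continuum model of acetonitrile. The two sides have a reaction energy of -14.3 kcal/mol in electronic energy between the separate, relaxed molecules of the two sides at ωB97M-V/def2-TZVP//B3LYP-D3(BJ)/ma-def2-SVP (with p functions on hydrogen) in a conductor-like polarizable continuum model of acetonitrile. The blind forecast of -10.0 kcal/mol for the reaction energy in electronic energy between the separate, relaxed molecules of the two sides at ωB97M-V/def2-TZVP//B3LYP-D3(BJ)/ma-def2-SVP (with p functions on hydrogen) in a conductor-like polarizable continuum model of acetonitrile lies 4.3 kcal/mol over the calculated value.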